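The first thought on seeing the structures goes to their reactive ends: `CC(=O)[N-:9][N+:7](C)=[CH2:3].C/[CH:8]=[CH:6]/C#N>>CC(=O)[N:9]1[N:7](C)[CH2:3][C@@H:8](C)[C@@H:6]1C#N`.

The step drawn here, read from left to right, is a 1,3-dipolar cycloaddition of an azomethine imine to an alkene.

Partner A is `[CH2:3]=[N+:7](C)[N-:9]C(C)=O`, which bears C3, N7 and N9, and partner B is `C/[CH:8]=[CH:6]/C#N`, which bears C6 and C8. In partner A, C3 is a methylene end with a double bond to N7. N7 carries a methyl group and a formal positive charge, and N9 carries an acetyl group and a formal negative charge. In partner B, C8 bears a methyl group, C6 bears the cyano group, and a double bond joins the two carbons. Between the partners, C3-C8 forms and N9-C6 forms. C3-N7 drops to a single bond, and C8-C6 drops to a single bond. The drawn product `CC(=O)N1[C@@H](C#N)[C@H](C)CN1C` holds a five-membered ring.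

What should the saddle point look like, to somebody who has only these drawings? The forecaster reasoned that the acetyl group on N9 would draw the negative charge into its carbonyl and leave that end of the dipole softened. It mistook C3 for the stronger nucleophilic end, which in an azomethine imine is the terminal nitrogen, and it reasoned that C8 would be the electrophilic site of partner B. From this pairing the forecaster expected the two forming bonds to advance unequally. It expected C3-C8 to stand clearly shorter than N9-C6, and it guessed a distance for each. The forecaster reasoned that the dipole would be stabilised and that the alkene would be only moderately activated, and it guessed a barrier height from those two points. The forecaster judged that a structure with one bond underway and the other still open would look neither like the reactants nor like the product. It concluded that the saddle point would be central.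

How high is the climb? The level is ωB97M-V/def2-TZVP//B3LYP-D3(BJ)/def2-SVP in the gas phase and the energies are given in electronic energy, unless something else is named; a barrier is counted from the separated molecules. The calculation puts the step as a whole at a -40.3 kcal/mol reaction energy in electronic energy between the separate, relaxed molecules of the two sides at ωB97M-V/def2-TZVP//B3LYP-D3(BJ)/def2-SVP in the gas phase. The climb comes out as a barrier of 12.7 kcal/mol in electronic energy above the separated molecules at ωB97M-V/def2-TZVP//B3LYP-D3(BJ)/def2-SVP in the gas phase. The blind forecast of 14.0 kcal/mol for the barrier in electronic energy above the separated molecules at ωB97M-V/def2-TZVP//B3LYP-D3(BJ)/def2-SVP in the gas phase was 1.3 kcal/mol too high, which counts as a hit.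

Does the path stop anywhere on the way up? The path runs in one stage. The exo saddle point has a single imaginary frequency of 322i cm-1. Of the stretching of the two forming bonds in the imaginary mode, C3-C8 makes up 84%.

Where do the forming bonds stand at the top of the climb? The optimised structure has a C3-C8 distance of 2.13 Å at the transition state. The forecast of 2.15 Å for C3-C8 was 0.02 Å too long, which counts as a hit. The nitrogen-carbon contact shows an N9-C6 distance of 2.35 Å. The forecast of 2.50 Å for N9-C6 was 0.15 Å too long, which counts as a hit. At the other end of the path stand a C3-C8 distance of 1.54 Å at the product end of the path and an N9-C6 distance of 1.46 Å.

For the last two questions, charges are IAO charges and bond orders are Wiberg bond orders in the IAO basis, at B3LYP-D3(BJ)/def2-SVP.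

Which way does charge pass between the partners? The frontier orbitals in play are the HOMO of partner A at -6.0 eV at B3LYP-D3(BJ)/def2-SVP and the LUMO of partner B at -1.4 eV at B3LYP-D3(BJ)/def2-SVP. The gap from the HOMO of partner A to the LUMO of partner B at B3LYP-D3(BJ)/def2-SVP, 4.6 eV, is smaller than the gap from the HOMO of partner B to the LUMO of partner A at B3LYP-D3(BJ)/def2-SVP, 5.8 eV. Partner A has given up 0.08 e of charge at the transition state, and partner B has taken up 0.08 e of charge at the transition state.

How far have the four changing bonds come at the top? The two forming bonds show a C3-C8 bond order of 0.41 at the transition state and an N9-C6 bond order of 0.24. The two drawn double bonds show a C3-N7 bond order of 1.36 and a C8-C6 bond order of 1.46. C3-C8 has made 41% of its change in bond order, and N9-C6 has made 25% of its change in bond order. The two forming bonds have made 33% of their change in bond order on average, and the calculation assigns a synchronicity of 0.74 at the transition state. The blind forecast that the transition state would be central does not hold: the saddle point is early.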